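Here is the step: `CC1(C)C=C(N2CCCC2=O)c2cc([C:2](C)=[O:5])ccc2O1.[IrH+:1]<-1<-2<-3<-4<-5(<-[cH]6[cH]1[cH-]2[cH]3[cH]64)[O:3]CC[NH:6]5C>>CC1(C)C=C(N2CCCC2=O)c2cc([C@H:2](C)[OH:5])ccc2O1.[Ir+:1]<-1<-2<-3<-45([O:3]CC[N:6]5C)<-[cH]5[cH]4[cH-]1[cH]3[cH]52`. Start at the lactam ring: its nitrogen sits on the alkene carbon of a dimethyl chromene, whose fused benzene ring carries an acetyl group, made of ketone carbon C2, oxygen O5 and a methyl. The second molecule holds the metal, where Ir1 is bonded to H1, O3 and N6, an ethylene bridge joins O3 to N6, and N6 carries a methyl and H6. At the start Ir1 carries cyclopentadienyl and an amino alkoxide. An arrow in the drawing shows a ligand atom that lends electrons to the metal, and neighbouring carbons with arrows are held side-on as one unit. The whole is neutral, as the charges drawn on the metal and on its ring cancel. The step is the reduction of a carbonyl group by an iridium hydride and the amine bound beside it. As drawn, C2-H1 and O5-H6 form while Ir1-H1 and N6-H6 break. The neural network potential OrbMol v2 produced both geometries and energies. The two molecules lie together as one complex at the start and at the end. This is a single step of the cycle, from a complex treated as already formed. In the arrangement computed, the aromatic ring on C2 points away from the ring ligand of Ir1.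

The forecaster saw the drawing, the kind of step, the method and a note on the starting form, but no number. The forecaster read the ring ligand and the chelate of hard alkoxide and protic amine as the marks of a concerted outer-sphere transfer, with O5 taking a hydrogen bond from H6 while C2 reached for H1 and the ketone stayed off the metal. The forecaster reckoned that the strong alkoxide donor made the hydride rich, which pulled the barrier down, and that its oxygen could also prop up the metal as H1 left. Against that, the forecaster weighed the para ether oxygen on the aromatic ring, which dulled C2, and the conjugation lost on reduction. Steric cost looked slight, and the forecaster settled on a low barrier from the hydrogen-bonded start. The forecaster pictured an early to middling, asynchronous saddle point, with hydride transfer in the lead, H6 still mostly on N6, C2-H1 still long and Ir1-H1 only a little stretched. Finally, the forecaster judged that the new carbon-hydrogen and oxygen-hydrogen bonds nearly paid for the lost metal hydride and nitrogen-hydrogen bond, leaving an amido metal eased by nitrogen and oxygen donation and a step slightly uphill.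

Now the calculation. OrbMol v2 imitates ωB97M-V/def2-TZVPD; a small network taught at this level on similar steps corrected the electronic energies. Zero-point energy is left out of the electronic energies, while a hydrogen moves in this step. Gas-phase electronic energy is meant, measured from the starting minimum. The path crosses a saddle point 24.3 kcal/mol above the start. Just one starting conformer and arrangement of the partners was followed. The step ends 5.3 kcal/mol above its start. The guess for the barrier, 10.0 kcal/mol, turned out 14.3 kcal/mol too low. The guess for end minus start, 3.0 kcal/mol, ended up 2.3 kcal/mol too low.

Now the bonds, with H1 first. Ir1-H1 runs from 1.59 Å before the step to 1.89 Å in the transition state. For Ir1-H1 at the transition state the guess came to 1.71 Å, 0.18 Å too short. C2-H1 runs from 1.22 Å at the saddle to 1.10 Å after the step. For C2-H1 in the transition structure the guess stood at 1.60 Å, 0.38 Å too long. N6-H6 is 1.02 Å before the step and 1.20 Å at the saddle. After the step O5-H6 reads 0.97 Å. The saddle-point length of O5-H6 is left out, as the method fixes it less well. O5-C2 moves from 1.22 Å through 1.33 Å at the saddle point to 1.42 Å. At the saddle point Ir1-N6 measures 2.08 Å; it is 2.15 Å before the step and 1.93 Å after the step. Ir1-O3 runs from 2.05 Å before the step to 1.99 Å at the saddle point and to 1.96 Å after the step. The angle N6-H6-O5 is 169° at the saddle. At the transition state the hydride lies nearer to carbon than to the metal but still bridges both, and the proton is on the move.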